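`C[C@H:7]1[S:2][CH:4]=[C:6]1c1ccco1>>C/[CH:7]=[C:6](\c1ccco1)[CH:4]=[S:2]`

`COc1ccc([C:6]2=[CH:4][S:2][C@@H:7]2C)cc1>>COc1ccc(/[C:6]([CH:4]=[S:2])=[CH:7]\C)cc1`

The two reactions shown share their class: either one, taken from left to right as drawn, is a four-electron ring opening of a 2H-thiete.

The single change between the two reactions is the group on C6: a 2-furyl ring in the 2-furyl member, a 4-methoxyphenyl ring in the 4-methoxyphenyl member. On the left-hand side of each reaction stands a four-membered ring of one sulfur and three carbon atoms. The ring runs S2, C4, C6, C7 and closes back on S2, with a double bond between C4 and C6 and a methyl group on C7. On the right-hand side of each reaction stands an open chain: S2 at its end, then C4, C6, C7 and the methyl group. The S2-C7 bond is lost. S2-C4 rises to a double bond, C6-C7 rises to a double bond, and C4-C6 drops to a single bond. The changed group is attached to C6 on both sides, and C6 is itself an atom whose bonds change, with C4 and C7 as its neighbours. In the 2-furyl member the group is joined through the ring carbon next to the oxygen; in the 4-methoxyphenyl member it is joined through the ring carbon opposite the methoxy group.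

Right-hand side less left-hand side, taken between the reactant and the product, each at its lowest located minimum: that is either member's reaction energy; the four numbers rest on the structures optimised at B3LYP-D3(BJ)/def2-SVP; two reaction energies within 1.0 kcal/mol of each other are too close to call; otherwise the more negative one is named as the lower; the reaction energies compared are electronic ones, for the gas phase. At B3LYP-D3(BJ)/def2-SVP, -4.2 kcal/mol is computed as the reaction energy of the 2-furyl member, -4.3 kcal/mol as that of the 4-methoxyphenyl member: a difference of 0.1 kcal/mol, too close to call. The 2-furyl member has a reaction energy of 1.6 kcal/mol at ωB97M-V/def2-TZVP, the 4-methoxyphenyl member one of -0.1 kcal/mol; the 4-methoxyphenyl member's reaction energy is the lower of the two, by 1.7 kcal/mol. The difference, the 4-methoxyphenyl member's reaction energy less the 2-furyl member's, is what a formal exchange would cost or give: the 4-methoxyphenyl member's reaction forwards together with the 2-furyl member's backwards. On going from B3LYP-D3(BJ)/def2-SVP to ωB97M-V/def2-TZVP the reaction energy of the 2-furyl member shifts by +5.8 kcal/mol, the one of the 4-methoxyphenyl member by +4.2 kcal/mol: the difference goes from -0.1 kcal/mol to -1.7 kcal/mol, a change of 1.6 kcal/mol. Within the class (120 counted pairs from 97 reactions), 1.1 kcal/mol is the median size of a difference's change, 6.0 kcal/mol that of a reaction energy's shift; in eight pairs out of ten the change is 1.8 kcal/mol or less; a lower member can be named at B3LYP-D3(BJ)/def2-SVP in 87 pairs: at ωB97M-V/def2-TZVP the same member is lower in 77, the other in none, and the call is too close in 10; this pair was itself counted for the class. For one more pair from the class, the difference at ωB97M-V/def2-TZVP can be put equal to the one at B3LYP-D3(BJ)/def2-SVP, a rule that is off by 1.8 kcal/mol or less eight times out of ten; the lower member stays the lower in 77 of 87 pairs that can be ranked; one reaction energy alone shifts by 6.0 kcal/mol in the median, at least double the 1.1 kcal/mol of a difference; the 1.8 kcal/mol reflects how the differences scatter, not how accurate either level is. In this pair the difference changes by 1.6 kcal/mol, within the rule's 1.8 kcal/mol; at B3LYP-D3(BJ)/def2-SVP no lower member can be named, while at ωB97M-V/def2-TZVP the 4-methoxyphenyl member lies lower.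

How often such an estimate holds was counted on some computed cases of the class; for further cases it may hold less often.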